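Look at the nitrogen in `CC[CH-:9][N+:3](C)(C)[CH2:5][CH3:8]>>CC[CH2:9][N:3](C)C.[CH2:5]=[CH2:8]`: on the left, N3 carries a positive charge and four carbons, namely two methyl groups, C5 of an ethyl group, and C9, which bears a negative charge, one hydrogen and an ethyl group of its own. The step drawn here, read from left to right, is an alpha',beta elimination of a free ammonium ylide over five centres, the ylide carbon taking the beta hydrogen, giving an alkene and a tertiary amine. At the far end of that ethyl group on N3 stands C8, with three hydrogens, H8 among them. What are the two molecules on the right? One is the amine `CC[CH2:9][N:3](C)C`, where N3 holds two methyl groups and a propyl group attached through C9; the other is the alkene `[CH2:5]=[CH2:8]`, made of C5 and C8. Which bond is new? H8-C9 forms, and C9 now has two hydrogens. Which bonds are gone? H8-C8 breaks, and C5-N3 breaks. C8-C5 rises to a double bond. And the charges? On the right, N3 and C9 are both neutral. Both levels are run on one set of geometries, from B3LYP-D3(BJ)/def2-SVP; the energies are electronic, in the gas phase; a reaction energy is the difference between the separate, relaxed molecules of the two sides. From B3LYP-D3(BJ)/def2-SVP to B3LYP-D3(BJ)/def2-TZVP this step's reaction energy goes from -40.0 kcal/mol to -41.3 kcal/mol: a shift of -1.3 kcal/mol. Among the 35 steps counted for this class, the same change of level shifts the reaction energy by -2.2 kcal/mol in the median, by -3.3 kcal/mol to -1.0 kcal/mol in eight of ten; this step is among those counted and lies inside that span. For a further step of this class, take 2.2 kcal/mol off its reaction energy at B3LYP-D3(BJ)/def2-SVP to estimate the one at B3LYP-D3(BJ)/def2-TZVP, usually to within 1.2 kcal/mol, as far as that span reaches from the median; it is the shift's spread that the margin measures: how near either level comes to the true value is another matter; the margin, 1.2 kcal/mol, is more than half of the median's 2.2 kcal/mol: the rule tells which way the reaction energy shifts rather than by how much. This step by the rule: -40.0 kcal/mol less 2.2 kcal/mol comes to -42.2 kcal/mol; at B3LYP-D3(BJ)/def2-TZVP the calculation gives -41.3 kcal/mol; the difference, 0.9 kcal/mol, is inside the margin; the rule aside, 1.3 kcal/mol separates the value at B3LYP-D3(BJ)/def2-SVP from the value at B3LYP-D3(BJ)/def2-TZVP.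

How often such an estimate holds was counted on some computed cases of the class; for further cases it may hold less often.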